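We begin at the reactant end of the path, with both molecules on the board as drawn: `Cl[C:2]#[N+:7][O-:9].C1C[C:3](=[O:8])C1>>Cl[C:2]1=[N:7][O:9][C:3]2(CCC2)[O:8]1`. Take the left molecule, `Cl[C:2]#[N+:7][O-:9]`. Its chain runs from the chlorine on C2 through a triple bond to N7, and on through a single bond to O9. N7 carries the formal positive charge and O9 the formal negative charge. The right molecule, `C1C[C:3](=[O:8])C1`, is a ring of four carbon atoms. C3 is one of those four, and it carries O8 through a double bond.

As drawn, from left to right, this step is a 1,3-dipolar cycloaddition of a nitrile oxide to a carbonyl group.

Now we read the right side of the arrow. C2 still bears the chlorine, and it is joined to N7 by a double bond. N7 is joined to O9, O9 to C3, C3 to O8, and O8 back to C2, so a ring of five atoms closes. C3 also stays a member of the ring of four carbons, so the two rings share that one atom. No formal charge is left on the drawing.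

Two bonds form, C2-O8 and O9-C3. On the drawing, O8-C3 drops to a single bond and C2-N7 drops to a double bond. The two new bonds are what we watch along the path, and to walk it we need two conventions on the board.

Unless something else is named, an energy here is an electronic energy at B3LYP-D3(BJ)/def2-SVP in the gas phase, and a barrier is counted from the complex of the two partners. The bond orders are of Wiberg's kind, in the IAO basis.

We set out from the reactant end with our eyes on the atom pairs C2-O8 and O9-C3, and we stop at this point: 26% into the stretch of the path in which the bonds change, the electronic energy at B3LYP-D3(BJ)/def2-SVP in the gas phase stands at 14.7 kcal/mol above the complex of the two partners; C2-O8 is 2.07 Å long (bond order 0.19), O9-C3 is 2.28 Å long (0.18).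

Where along this stretch does the transition state lie? The transition state comes at 36% of the stretch of the path in which the bonds change.

How high is it? The calculation finds a 15.8 kcal/mol barrier in electronic energy above the complex of the two partners at B3LYP-D3(BJ)/def2-SVP in the gas phase. Beside it stands a 16.7 kcal/mol barrier in electronic energy above the complex of the two partners at ωB97M-V/def2-TZVP//B3LYP-D3(BJ)/def2-SVP in the gas phase.

How far have the bond changes come there? Judged by how far the bond changes have come at the transition state, 28% on average (under 40% early, over 60% late), the transition state is early; the per cent of the stretch says where it lies on the way, which is another measure.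

For the profile as a whole, the path has a single stage.

We walk on along the path and look again at C2-O8 and O9-C3: 98% into the stretch of the path in which the bonds change, the electronic energy at B3LYP-D3(BJ)/def2-SVP in the gas phase stands at 25.7 kcal/mol below the complex of the two partners; C2-O8 is 1.38 Å long (bond order 1.01), O9-C3 is 1.54 Å long (0.86). At 98% of that stretch the path is not yet at its end: the energy there lies 5.3 kcal/mol above the minimum at the product end of the path. Over the whole step we have a reaction energy in electronic energy between the minima at the two ends of the path at B3LYP-D3(BJ)/def2-SVP in the gas phase that comes to -31.0 kcal/mol. On the same geometries the more reliable ωB97M-V/def2-TZVP gives this step a reaction energy of -40.3 kcal/mol.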